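Bonds to make and break in `[CH:5]#[N+:8][CH2-:7].COC(C[C:4]#[CH:9])OC>>COC(C[C:4]1=[CH:9][CH:5]=[N:8][CH2:7]1)OC`: C5-C9 forms, C7-C4 forms, and nothing breaks outright. The step drawn here, read from left to right, is a 1,3-dipolar cycloaddition of a nitrile ylide to an alkyne.

Now the partners, atom by atom, as drawn. The ylide is a chain of three heavy atoms, C5, N8 and C7 in a row. C5 carries one hydrogen and is triple-bonded to N8. N8 has the formal plus charge and carries no hydrogen. C7 is a methylene end with the formal minus charge. Those three hydrogens are all the ylide bears, with no substituent on any of its atoms.

The alkyne is terminal. C9 is the end carbon, with its one hydrogen. C4 is the inner alkyne carbon and carries the side chain: a methylene, then a carbon with one hydrogen and two methoxy groups, which makes a dimethyl acetal. Neither alkyne carbon bears an oxygen directly; the acetal carbon is the second carbon out from C4.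

Note to self, keep the pairing straight. As drawn, the hydrogen-bearing ylide end C5 bonds to the hydrogen-bearing alkyne end C9, and the methylene end C7 bonds to C4, the carbon with the chain. C9-C4 is triple on the left and double on the right, so it drops to a double bond. The triple bond of the ylide likewise appears as a double bond in the product, and both formal charges are gone.

The product is a five-membered ring with one nitrogen and two double bonds in it. Three of its ring atoms come from the ylide and two from the alkyne. Walking round it: C4, C9, C5, N8, C7, and back to C4. One double bond lies between C4 and C9, the other between C5 and N8. C7 is now a ring methylene, joined to N8 and to C4. C9 and C5 each keep their one hydrogen, and C7 keeps its two. The side chain stays as it was, methylene and acetal, on C4, which has C7 and C9 as its ring neighbours.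

Counted from the complex of the two partners, the energies are electronic, at B3LYP-D3(BJ)/def2-SVP in the gas phase; how far a bond has come is measured by the share made of its change in Wiberg bond order from end to end of the path. 14.3 kcal/mol is the barrier, -86.7 kcal/mol the reaction energy. The saddle point in numbers: C5-C9 2.44 Å (bond order 0.23) and C7-C4 2.47 Å (bond order 0.21). At the saddle point the two forming bonds have come 20% of their way on the mean; its class, 94 steps computed alike, has a median of 18%, with eight of ten from 15% to 20%: this step lies at the upper edge of that span, within a point of its end. Up to a reaction energy of -88.7 kcal/mol, their median, these steps make up the more downhill half, with saddle points at a median of 17%; the other half at 19%: in this class the bonds have come less far at the saddle points of the more downhill steps; this step is of the less downhill half. Three classes computed alike, in the order of their median reaction energies, each with that median and with the median of how far the bonds have come at its saddle points: this step's class, 94 steps: -88.7 kcal/mol, 18%; a [3,3]-sigmatropic rearrangement of an allylic cyanate or thiocyanate to an isocyanate or isothiocyanate, 165 steps: -29.7 kcal/mol, 38%; a retro-Diels-Alder loss of carbon dioxide from the bicyclic adduct of a 2-pyrone and an alkene, 85 steps: -8.5 kcal/mol, 55%. In this step's class the bonds have come within 3 points of the class's median in eight of ten or more of the steps: so much to allow for on a next step of the class; less far the more downhill that next step is.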